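`CO/[CH:4]=[CH:8]/[CH:9]=[CH:5]/C.FC(F)(F)[CH:2]=[O:7]>>CO[C@@H:4]1[CH:8]=[CH:9][C@H:5](C)[O:7][C@H:2]1C(F)(F)F`

`CO/[CH:4]=[CH:8]/[CH:9]=[CH:5]/C.C[CH:2]=[O:7]>>CO[C@@H:4]1[CH:8]=[CH:9][C@H:5](C)[O:7][C@H:2]1C`

The pair shown is made of two reactions of a single class: from left to right as drawn, a hetero-Diels-Alder reaction of a diene with a heterodienophile each time.

Same in both: the diene on the left-hand side, `CO/[CH:4]=[CH:8]/[CH:9]=[CH:5]/C`, a four-carbon chain C4, C8, C9, C5 with double bonds at C4-C8 and C9-C5, a methoxy group on C4 and a methyl group on C5. Its partner on the left-hand side is in each case an aldehyde, with C2-O7 as the carbon-oxygen double bond. The right-hand side of each reaction is one molecule, a six-membered ring of C4, C8, C9, C5, O7 and C2, with one oxygen in it. For both members the changes are these. C4-C2 forms. C5-O7 forms. These two new bonds are what close the ring. The double bonds of the left-hand side are gone: C4-C8 drops to a single bond, C9-C5 drops to a single bond, and C2-O7 drops to a single bond. C8-C9 rises to a double bond. The changed group is the one on C2: a trifluoromethyl group in the trifluoromethyl member, a methyl group in the methyl member. On the left-hand side C2 is the aldehyde carbon; on the right-hand side it is the ring carbon between O7 and C4. On both sides, then, the group sits directly on an atom whose bonds change.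

A difference of 1.0 kcal/mol or less is too close to call; above that, the lower reaction energy is the more negative or less positive one; the level B3LYP-D3(BJ)/def2-SVP and electronic energy are common to the four reaction energies; right-hand side less left-hand side, taken between the separate, relaxed molecules of the two sides: that is either member's reaction energy; in the solvent model no structure is relaxed again: reactants and products stand as optimised in the gas phase.

The reaction energies in the gas phase are -29.1 kcal/mol (the trifluoromethyl member) and -19.6 kcal/mol (the methyl member): a difference of 9.5 kcal/mol, and the trifluoromethyl member lies lower.

The trifluoromethyl member's reaction energy in a conductor-like polarizable continuum model of toluene amounts to -28.0 kcal/mol, the methyl member's to -17.9 kcal/mol; the trifluoromethyl member's reaction energy is the lower of the two, by 10.1 kcal/mol.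

On paper, the methyl member's reaction forwards and the trifluoromethyl member's backwards add up to an exchange, whose energy is the methyl member's reaction energy less the trifluoromethyl member's.

The step from the gas phase to the conductor-like model of toluene changes the reaction energy of the trifluoromethyl member by +1.1 kcal/mol and that of the methyl member by +1.7 kcal/mol; the difference between the two changes by 0.6 kcal/mol, from +9.5 kcal/mol to +10.1 kcal/mol.

For 479 pairs from 470 reactions of the class, 0.3 kcal/mol is the median size of a difference's change, 1.1 kcal/mol that of a reaction energy's shift; in eight pairs out of ten the change is 0.7 kcal/mol or less; 337 pairs can be ranked in the gas phase, and in the conductor-like model of toluene the ranking is unchanged in 324, reversed in none and lost, as too close, in 13; this pair is part of that count.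

For one more pair from the class, the difference in the gas phase serves as the estimate in the conductor-like model of toluene, to within 0.7 kcal/mol eight times out of ten; in 324 of the 337 ranked pairs the lower member stays the same; for a single reaction energy the median shift is 1.1 kcal/mol, two times the difference's 0.3 kcal/mol or more; the 0.7 kcal/mol reflects how the differences scatter, not how accurate the continuum model is.

This pair's own difference changes by 0.6 kcal/mol between the two settings, within the rule's 0.7 kcal/mol; in the gas phase as in the conductor-like model of toluene, the lower reaction energy belongs to the trifluoromethyl member.

How often such an estimate holds was counted on some computed cases of the class; for further cases it may hold less often.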